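I start with the drawing, `C=C1[CH:2]2[N:7]=[N:9][C:1]12N`. C1 and C2 are bonded to each other. Each is also bonded to the ring carbon that bears the exocyclic methylene group, so these three carbons make a three-membered ring. C1 carries the amino group. C2 carries a hydrogen. On the other side C2 is bonded to N7, N7 is doubly bonded to N9, and N9 is bonded back to C1. That is a four-membered ring, and it shares the C1-C2 edge with the small one.

Now the product, `C=C1[CH:2]=[N:7][N:9]=[C:1]1N`. The shared edge is gone: C1-C2 breaks. What remains is one five-membered ring. C2-N7 rises to a double bond. C1-N9 rises to a double bond. N9-N7 drops to a single bond. The methylene group and the amino group stay where they were. I commit to that: one bond is cut and three bonds change their order, all in the same step. At the saddle point the reacting atoms C1 and C2 form a ring of three atoms with the spectator carbon that bears the methylene group.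

The geometries come next. The saddle point and the minima on both sides of it were optimised at B3LYP-D3(BJ)/def2-SVP. Every other level is a single point on those geometries.

My questions are these. How high is the climb to the saddle point at the geometry's own level? What do the other levels give for it? How much does each of them move the number? What does the dispersion term do to it?

I need a convention for the energies: the level is B3LYP-D3(BJ)/def2-SVP in the gas phase and the energies are given in electronic energy, unless something else is named; a barrier is counted from the minimum at the reactant end of the path.

For the geometry's own level the calculation gives a barrier of 1.7 kcal/mol in electronic energy above the minimum at the reactant end of the path at B3LYP-D3(BJ)/def2-SVP in the gas phase. I take the same functional next, now stripped of its dispersion term, and the calculation gives a barrier of 1.8 kcal/mol in electronic energy above the minimum at the reactant end of the path at B3LYP/def2-SVP//B3LYP-D3(BJ)/def2-SVP in the gas phase. I go on to the next functional, where the calculation gives a barrier of 4.4 kcal/mol in electronic energy above the minimum at the reactant end of the path at M06-2X/def2-TZVP//B3LYP-D3(BJ)/def2-SVP in the gas phase. For the remaining functional it gives a barrier of 4.5 kcal/mol in electronic energy above the minimum at the reactant end of the path at ωB97M-V/def2-TZVP//B3LYP-D3(BJ)/def2-SVP in the gas phase.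

Now the reaction energies, in the same order. I begin at the geometry's own level, for which the calculation gives a reaction energy of -75.1 kcal/mol in electronic energy between the minima at the two ends of the path at B3LYP-D3(BJ)/def2-SVP in the gas phase. Next comes a reaction energy of -74.4 kcal/mol in electronic energy between the minima at the two ends of the path at B3LYP/def2-SVP//B3LYP-D3(BJ)/def2-SVP in the gas phase. Then the calculation gives a reaction energy of -70.1 kcal/mol in electronic energy between the minima at the two ends of the path at M06-2X/def2-TZVP//B3LYP-D3(BJ)/def2-SVP in the gas phase. The fourth value is a reaction energy of -70.0 kcal/mol in electronic energy between the minima at the two ends of the path at ωB97M-V/def2-TZVP//B3LYP-D3(BJ)/def2-SVP in the gas phase.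

Now the shifts against the geometry's own level. As for the dispersion term, at B3LYP-D3(BJ)/def2-SVP, in electronic energy, the D3(BJ) dispersion term moves the barrier, counted from the minimum at the reactant end of the path, by 0.0 kcal/mol, which counts as about the same. According to the calculation, going from B3LYP-D3(BJ)/def2-SVP to M06-2X/def2-TZVP//B3LYP-D3(BJ)/def2-SVP, in electronic energy in the gas phase, raises the barrier, counted from the minimum at the reactant end of the path, by 2.6 kcal/mol. According to the same set of single points, going from B3LYP-D3(BJ)/def2-SVP to ωB97M-V/def2-TZVP//B3LYP-D3(BJ)/def2-SVP, in electronic energy in the gas phase, raises the barrier, counted from the minimum at the reactant end of the path, by 2.7 kcal/mol.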